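`C/[CH:5]=[N+:7](/C)[O-:4].C[CH:1]=[S:6]`

Which bonds have to be made and broken among C5, N7, O4, C1 and S6 in `C/[CH:5]=[N+:7](/C)[O-:4].C[CH:1]=[S:6]>>C[C@H:5]1[N:7](C)[O:4][C@@H:1](C)[S:6]1`?

As drawn, from left to right, this step is a 1,3-dipolar cycloaddition of a nitrone to a thiocarbonyl group.

C5-S6 and O4-C1 are the new bonds of the product side. C5-N7 drops to a single bond, and S6-C1 drops to a single bond.

What are the two molecules on the left? The nitrone has a double bond between N7 and C5, a formal positive charge on N7 and a formal negative charge on O4. Its partner has a double bond between C1 and S6.

What sits at the reacting atoms? C5 carries a methyl group and a hydrogen, and C1 also carries a methyl group and a hydrogen. N7 bears a methyl group.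

What stands on the right? The product is one neutral five-membered ring, running C5, N7, O4, C1, S6 and back to C5. As drawn, C5 and C1 are its two stereocentres.

All energies are electronic energies in the gas phase; a reaction energy is the difference between the separate, relaxed molecules of the two sides; the geometries come from B3LYP-D3(BJ)/def2-SVP and stay the same at both levels.

At B3LYP/def2-SVP this step's reaction energy is -22.0 kcal/mol; at B3LYP-D3(BJ)/def2-SVP it is -29.3 kcal/mol, a shift of -7.3 kcal/mol.

Within the class, over 40 counted steps, the median shift is -7.9 kcal/mol and eight of ten fall between -9.8 kcal/mol and -6.5 kcal/mol; this step is among those counted and lies inside that span.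

For a further step in this class, the estimate of the reaction energy at B3LYP-D3(BJ)/def2-SVP is the value at B3LYP/def2-SVP less 7.9 kcal/mol, usually to within 1.9 kcal/mol, that span's farthest reach from its median; it is the shift's spread that the margin measures: how near either level comes to the true value is another matter.

For this step the rule yields -22.0 kcal/mol less 7.9 kcal/mol, that is -29.9 kcal/mol, where B3LYP-D3(BJ)/def2-SVP gives -29.3 kcal/mol; the difference, 0.6 kcal/mol, is inside the margin.

How often such an estimate holds was counted on some computed cases of the class; for further cases it may hold less often.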